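The exam question: trace the step `C[C@H:9]1[O:3][CH:4]=[C:8]1c1ccco1>>C/[CH:9]=[C:8](\c1ccco1)[CH:4]=[O:3]` along its path from the reactant end to the product end, and say how high the barrier is and where the transition state lies.

The reactant end is `C[C@H:9]1[O:3][CH:4]=[C:8]1c1ccco1`. Its four-membered ring runs through O3, C4, C8 and C9, with C9 joined back to O3. C4 carries one hydrogen and is doubly bonded to C8. C8 carries the furan ring, attached through the ring carbon next to the furan oxygen. C9 carries the methyl group and one hydrogen, and it is the stereocentre of the drawn reactant. The product end is `C/[CH:9]=[C:8](\c1ccco1)[CH:4]=[O:3]`, an open chain in which the four-membered ring is gone. There C4 is doubly bonded to O3, C8 is doubly bonded to C9, and C8 keeps the furan ring and is joined to C4 by a single bond.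

The step drawn here, read from left to right, is a four-electron ring opening of a 2H-oxete.

Setting the two drawings side by side gives the bonds that change. O3-C9 breaks. O3-C4 rises to a double bond. C8-C9 rises to a double bond. C4-C8 drops to a single bond. The drawings join no two atoms that were apart in the reactant, and they mark no change in the furan ring or the methyl group. O3-C9 is the one bond that is lost outright, so it is the bond to follow.

Energies and bond orders now come in. The level is B3LYP-D3(BJ)/def2-SVP in the gas phase and the energies are given in electronic energy, unless something else is named; a barrier is counted from the minimum at the reactant end of the path. The bond orders are of Wiberg's kind, in the IAO basis.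

Where on the path does the transition state lie? The transition state comes at 50% of the stretch of the path in which the bonds change. Judged by how far the bond changes have come, the transition state is central. The bond to look at there is O3-C9. At 50% of the stretch of the path in which the bonds change the electronic energy at B3LYP-D3(BJ)/def2-SVP in the gas phase is 23.0 kcal/mol above the minimum at the reactant end of the path, with O3-C9 at 2.00 Å (bond order 0.50).

How high is the barrier? The calculation gives a 23.0 kcal/mol barrier in electronic energy above the minimum at the reactant end of the path at B3LYP-D3(BJ)/def2-SVP in the gas phase, and beside it stands a 25.8 kcal/mol barrier in electronic energy above the minimum at the reactant end of the path at ωB97M-V/def2-TZVP//B3LYP-D3(BJ)/def2-SVP in the gas phase.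

Where does O3-C9 reach the middle of its change? O3-C9 is half changed at 52% of the stretch of the path in which the bonds change.

In how many stages do the bonds change? Along the path the bonds change in one stage.

The atoms to look at next are again O3 and C9. At 94% of the stretch of the path in which the bonds change the electronic energy at B3LYP-D3(BJ)/def2-SVP in the gas phase is 9.6 kcal/mol above the minimum at the reactant end of the path, with O3-C9 at 2.31 Å (bond order 0.13). The point at 94% of that stretch is not the path's end: its energy stands 33.8 kcal/mol above the minimum at the product end of the path. In the calculation, the step has a reaction energy of -24.2 kcal/mol in electronic energy between the minima at the two ends of the path at B3LYP-D3(BJ)/def2-SVP in the gas phase.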